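Begin with what the forecaster could see, and what not. It saw the drawn structures, the bonds that change, the level and the medium. It saw no number of the calculation: no energy, no length, no bond order, no charge. So put yourself in that seat and look at the reaction as drawn: `[BH3-:8][NH3+:7].FC(F)[C:4](C1CCC1)=[O:2]>>[BH2:8][NH2:7].FC(F)[C@@H:4](C1CCC1)[OH:2]`.

As drawn, from left to right, this step is a transfer of two hydrogens from an amine borane to a carbonyl group.

Partner A is `[BH3-:8][NH3+:7]`, which bears H7, N7, B8 and H8, and partner B is `[O:2]=[C:4](C(F)F)C1CCC1`, which bears O2 and C4.

What can you read off the drawing? In partner A, B8 and N7 are joined, H8 sits on boron and H7 sits on nitrogen. In partner B, C4 carries a double bond to O2, a difluoromethyl group and a cyclobutyl group. Now follow the hydrogens. H8 leaves B8 for C4, and H7 leaves N7 for O2, so two bonds form, H8-C4 and H7-O2, and two break, B8-H8 and H7-N7. C4-O2 drops to a single bond, and the products are a secondary alcohol and the small molecule with boron joined to nitrogen.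

What would you forecast from that alone? The forecaster pictured both hydrogens moving in one cyclic arrangement. The forecaster reasoned that H8 would carry partial negative charge and would go to the electrophilic carbon. It reasoned that H7 would be acidic and would go to the oxygen. It thought that the difluoromethyl group would make C4 more electrophilic. It judged that the cyclobutyl group would do little to stop H8 reaching C4. The forecaster concluded that the barrier would sit somewhat below that of an ordinary carbonyl compound with two alkyl groups. It guessed one figure for that barrier, counted from the separated molecules.

And the shape of the saddle point? The forecaster argued that the bond from boron to H8 would be weak and polarized toward the hydrogen. It expected B8-H8 to be stretched well beyond its normal length. It expected H8-C4 and B8-H8 to stand roughly midway between bonded and nonbonded, and it guessed a length for each. The forecaster concluded that the transition state would be central.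

Now open the calculation. One convention comes ahead of any energy: the level is ωB97M-V/def2-TZVP//B3LYP-D3(BJ)/def2-SVP in the gas phase and the energies are given in electronic energy, unless something else is named; a barrier is counted from the separated molecules. What does the whole step yield? Between its two sides stands a -27.2 kcal/mol reaction energy in electronic energy between the separate, relaxed molecules of the two sides at ωB97M-V/def2-TZVP//B3LYP-D3(BJ)/def2-SVP in the gas phase. How many stages are there? The path runs in one stage.

How high is the climb? Take the complex as your starting point, and you meet a barrier in electronic energy above the complex of the two partners at ωB97M-V/def2-TZVP//B3LYP-D3(BJ)/def2-SVP in the gas phase that comes to 9.5 kcal/mol. Then comes a barrier in electronic energy above the separated molecules at ωB97M-V/def2-TZVP//B3LYP-D3(BJ)/def2-SVP in the gas phase that comes to 1.0 kcal/mol. The blind forecast of 19.0 kcal/mol for the barrier in electronic energy above the separated molecules at ωB97M-V/def2-TZVP//B3LYP-D3(BJ)/def2-SVP in the gas phase came out 18.0 kcal/mol too high.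

Next, go to the hydrogen that leaves boron. The optimised structure has B8-H8 at 1.23 Å at the reactant end of the path and B8-H8 at 1.36 Å at the transition state. The forecast of 1.40 Å for B8-H8 came out 0.04 Å too long, which counts as a hit.

Where does that hydrogen stand relative to its new partner? The calculation places H8-C4 at 1.41 Å and H8-C4 at 1.11 Å at the product end of the path. The blind forecast of 1.45 Å for H8-C4 at the transition state came out 0.04 Å too long, which counts as a hit.

And the other hydrogen? On the nitrogen side you find H7-N7 at 1.03 Å at the reactant end of the path and H7-N7 at 1.12 Å at the transition state. On the oxygen side you find H7-O2 at 1.42 Å and H7-O2 at 0.97 Å at the product end of the path.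

To go beyond lengths you need a convention for the electrons: bond orders are Wiberg bond orders in the IAO basis and charges are IAO charges, at B3LYP-D3(BJ)/def2-SVP. How much charge has crossed between the partners? Partner A has given up 0.28 e of charge at the transition state, and partner B has taken up 0.28 e of charge at the transition state. Look at the oxygen, with -0.41 e on O2 at the reactant end of the path and -0.55 e on O2 at the transition state. Boron, for its part, shows -0.34 e on B8 at the reactant end of the path and -0.16 e on B8 at the transition state.

What does it cost to bring the partners into this shape? The electronic distortion energy of partner A at B3LYP-D3(BJ)/def2-SVP in the gas phase, 16.5 kcal/mol, and that of partner B, 15.6 kcal/mol, are about the same. Set against that cost is an electronic interaction energy of -37.5 kcal/mol between the two distorted partners at the transition state at B3LYP-D3(BJ)/def2-SVP in the gas phase.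

What about the two bonds that join the heavy atoms? At the saddle point you have a C4-O2 bond order of 1.38 at the transition state and a B8-N7 bond order of 0.90.

That leaves one question: how far have the four drawn bonds come? On the side of H8, B8-H8 has made 45% of its change in bond order, and H8-C4 has made 42% of its change in bond order. On the side of H7, H7-O2 has made 27% of its change in bond order, and H7-N7 has made 26% of its change in bond order. The four forming and breaking bonds have made 35% of their change in bond order on average. The blind forecast that the transition state would be central does not hold: the transition state is early.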